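`[Pd+:5]<-1(<-[P:2](C)(C)C)(<-[P:4](C)(C)C)([c:1]2cc3n(c(SC)nc3cc2C(Nc2ncc([N+]([O-])=O)s2)=O)C)<-[CH:6](C#N)=[CH2:3]1`

You asked what the alkene does on this palladium centre, and the answer begins with the groups next to the metal: Pd5 holds P2, P4, the ring carbon C1 and the alkene carbons C6 and C3, with a nitrile on C6. Here is the step, from start to end: `[Pd+:5]<-1(<-[P:2](C)(C)C)(<-[P:4](C)(C)C)([c:1]2cc3n(c(SC)nc3cc2C(Nc2ncc([N+]([O-])=O)s2)=O)C)<-[CH:6](C#N)=[CH2:3]1>>[Pd+:5]1(<-[P:2](C)(C)C)(<-[P:4](C)(C)C)<-[c:1]2(c(C(Nc3ncc(s3)[N+](=O)[O-])=O)cc3c(c2)n(c(n3)SC)C)[CH2:3][C@H:6]1C#N`. At the start Pd5 carries two trimethylphosphine ligands. The ring carbon C1 belongs to a benzimidazole that carries a methylthio group and a methyl on nitrogen, and the ring carbon beside C1 bears an amide leading to a nitrothiazole. The step is an insertion of an alkene into a bond between cationic palladium and an aryl carbon. As drawn, C1-C3 forms, Pd5-C3 breaks, C6-C3 drops from a double to a single bond, Pd5-C6 goes from a dative to a single bond and Pd5-C1 loosens. A neural network potential named OrbMol v2 produced both geometries and energies. Keep your eye on C1 and C3 through everything that follows. On Pd5, C1 lies opposite P4 at the start and C6 opposite P2 at the end; forms with the ligands rearranged were left out. At the end C1 still fills a site on Pd5, and the drawing gives this looser hold as an arrow. At the start the alkene already lies near the plane of the other ligands, and the cost of turning it from an upright form is not counted. The complex bears one positive charge overall, with no counterion.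

The forecaster had the structures, the type of step, the method and a remark on the start, and no number. The forecaster read the metal as a square-planar cation with strongly donating phosphines, and it took the migration itself, with little turning of the alkene, to carry most of the cost. The forecaster reasoned that the aryl went to the unsubstituted end C3 and left the metal on C6, where the nitrile stabilised the metal-carbon bond on its own carbon. The positive metal made the electron-poor alkene electrophilic and the aryl attacked as a nucleophile, and the forecaster took both to lower the barrier. Against that it set the donating phosphines, which reduce that electrophilicity, and the amide beside C1, which adds crowding as the ring tilts, and it settled on a middling barrier. It pictured an ordinary saddle in which the metal lets C1 go only a little, the ipso carbon staying attached as it shifts its bonding toward the new bond. It judged that the new carbon-carbon sigma bond outweighed trading the bound alkene for a weaker side-on contact, leaving the step clearly downhill.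

Now the calculation, starting at the ring carbon. At the top C1-C3 stands at 2.05 Å; it is 2.64 Å at the outset and 1.53 Å at the finish. The forecast of 2.05 Å for C1-C3 at the transition state met the computed value. Pd5-C1 is 2.06 Å at the outset and 2.15 Å at the top. The guess for Pd5-C1 at the saddle, 2.14 Å, came out 0.01 Å too short. Pd5-C3 reads 2.34 Å at the top, against 2.39 Å at the outset and 2.75 Å at the finish. Next come the alkene carbons and the phosphorus atoms. C6-C3 moves from 1.36 Å through 1.42 Å at the top to 1.53 Å. Pd5-C6 goes from 2.15 Å at the top to 2.08 Å at the finish. Pd5-P4 goes from 2.41 Å through 2.32 Å at the top to 2.27 Å. Pd5-P2 moves from 2.29 Å at the outset to 2.32 Å at the top and to 2.38 Å at the finish. OrbMol v2 imitates ωB97M-V/def2-TZVPD, and a small network taught at that level on similar steps corrected the electronic energies. That brings us to the energies of these points. The measure is gas-phase electronic energy, from the first minimum. The step climbs over a barrier of 6.4 kcal/mol. The barrier rests on one initial conformer. On the barrier the forecaster named 16.0 kcal/mol, which is 9.6 kcal/mol too high. The second minimum sits 17.3 kcal/mol below the first. The same saddle gives an activation barrier of 23.7 kcal/mol for the way back. The guess for end minus start, -10.0 kcal/mol, came out 7.3 kcal/mol too high. The earlier and later steps of the cycle were not computed.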